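On seeing `CC(=O)[N-:8][N+:1](C)=[CH2:4].COC(OC)[C:9]#[CH:3]>>COC(OC)[C:9]1=[CH:3][N:8](C(C)=O)[N:1](C)[CH2:4]1`, the forecaster reasoned that the methylene carbon C4 and the acyl-bearing nitrogen N8 should add across the triple bond.

As drawn, from left to right, this step is a 1,3-dipolar cycloaddition of an azomethine imine to an alkyne.

Partner A is `[CH2:4]=[N+:1](C)[N-:8]C(C)=O`, which bears N1, C4 and N8, and partner B is `[CH:3]#[C:9]C(OC)OC`, which bears C3 and C9. Reading the drawing, N1 carries a methyl group, N8 carries the acetyl group, C9 carries the dimethyl acetal group and C3 carries a hydrogen. C4-C9 and N8-C3 form, C4-N1 drops to a single bond, and C9-C3 ends up as the double bond of a five-membered ring.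

The forecaster reasoned that the acetyl group would make N8 a somewhat reluctant attacker. It reasoned that the acetal would pull electrons by induction alone and would give the alkyne no conjugating help. The forecaster expected N8 to attach at C3 because the unsubstituted alkyne carbon should carry the larger empty-orbital lobe. It reasoned that C9 would be the poorer electrophile, so N8-C3 should be shorter than C4-C9 at the transition state. The forecaster expected the barrier to come from bending the linear alkyne, pyramidalizing the dipole and paying the entropic price of uniting two molecules. The forecaster judged that the new bonds would be partly made at the transition state, and it concluded that the transition state would be central.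

Now to the computed path. The saddle point linking the two sides has a single imaginary frequency of 285i cm-1. Along the path the bonds change in one stage. Energies are given in free energy (low modes after Grimme, 1 atm) at M06-2X/def2-TZVP//B3LYP-D3(BJ)/def2-SVP in the gas phase and a barrier is counted from the separated molecules, unless something else is named.

The calculation puts the climb at a 24.9 kcal/mol barrier at M06-2X/def2-TZVP//B3LYP-D3(BJ)/def2-SVP in the gas phase, in free energy (low modes after Grimme, 1 atm), above the separated molecules. The blind forecast of 24.0 kcal/mol for the barrier in free energy (low modes after Grimme, 1 atm) above the separated molecules at M06-2X/def2-TZVP//B3LYP-D3(BJ)/def2-SVP in the gas phase proved 0.9 kcal/mol too low, which counts as a hit. Past the top comes a -45.1 kcal/mol reaction energy at M06-2X/def2-TZVP//B3LYP-D3(BJ)/def2-SVP in the gas phase, in free energy (low modes after Grimme, 1 atm), between the separate, relaxed molecules of the two sides.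

Back at the saddle point, a chemist wants to know how the two ring bonds look. Take the new carbon-carbon bond: the optimised structure has C4-C9 at 2.30 Å at the transition state. The forecast of 2.32 Å for C4-C9 proved 0.02 Å too long, which counts as a hit. The new nitrogen-carbon bond comes in with N8-C3 at 2.27 Å. The forecast of 2.14 Å for N8-C3 proved 0.13 Å too short, which counts as a hit. For scale, the closed ring has C4-C9 at 1.51 Å at the product end of the path and N8-C3 at 1.40 Å.

The motion across the top can be split between these two bonds. C4-C9 makes up 72% of the stretching of the two forming bonds in the imaginary mode, and N8-C3 makes up 28% of the stretching of the two forming bonds in the imaginary mode.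

Next come the electrons. The charges are IAO charges and the bond orders are of Wiberg's kind, in the IAO basis, at B3LYP-D3(BJ)/def2-SVP. Charge passes between the partners on the way up: partner A has given up 0.06 e of charge at the transition state, and partner B has taken up 0.06 e of charge at the transition state. Along the path, the calculation pairs N8 with a charge of -0.41 e at the reactant end of the path with N8 with a charge of -0.31 e at the transition state.

The bond orders tell how far the rebuilding has gone. The bond order of C4-C9 at the transition state, 0.26, and that of N8-C3, 0.25, are about the same. The two bonds drawn as multiple in the starting molecules stand at a bond order of 1.47 for C4-N1 at the transition state and a bond order of 2.56 for C9-C3. C4-C9 and N8-C3 are about equally far along at the transition state, with a synchronicity of 0.94 at the transition state. Measured against the whole change, C4-C9 stands at 25% of its change in bond order at the transition state, and N8-C3 stands at 22% of its change in bond order. The two forming bonds have made 24% of their change in bond order on average. The blind forecast that the transition state would be central does not hold: the transition state is early.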